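Exam question: for the step `C=C(/[CH:7]=[CH:8]\O)[NH:1]C>>C=C1[CH-:7][C@@H:8](O)[N@@H+:1]1C`, how far does the barrier differ between two kinds of calculation on one set of geometries, does the step go with its class, and what is to be allowed for on a next step of that class?

N1-C8 has to be made, and C8-C7 drops to a single bond. The steps of one class all share one pattern of changing bonds between the same elements; in this step a carbon-nitrogen bond forms and a carbon-carbon double bond becomes a single bond; the members are steps that start from one molecule, taken from a public data set and computed anew. Of a structure only the changing bonds, and which of them have an atom in common, decide on membership; 10 non-hydrogen atoms is the largest member's size.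

The reactant is an open-chain diene with a hydroxyl group at one end and a methylene group at the other. The methylene carbon is double-bonded to an unlabelled carbon, which carries N1 and is singly bonded to C7. C7 is double-bonded to C8, and each of the two bears one hydrogen. The double bond is drawn cis, with the hydroxyl group on C8 on the same side as the unlabelled carbon. N1 is a secondary amine nitrogen bearing one hydrogen and one methyl group. Two atoms, the unlabelled carbon and C7, separate it from C8. The product has a new four-membered ring made up of N1, C8, C7 and the unlabelled carbon. N1 now has four substituents and a formal positive charge, C7 bears a formal negative charge, and C8 is a saturated stereocentre carrying its hydrogen and hydroxyl group.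

Geometries from B3LYP-D3(BJ)/def2-SVP; on them electronic energies in the gas phase, barriers from the minimum at the reactant end of the path. -1.8 kcal/mol: by so much this step's barrier moves from M06-2X/def2-TZVP, 63.6 kcal/mol, to ωB97M-V/def2-TZVP, 61.8 kcal/mol. Its class, 96 steps computed alike, has a median of -1.2 kcal/mol for that change, with eight of ten from -2.0 kcal/mol to 0.0 kcal/mol: this step lies inside that span. For a next step of this class computed alike, add the class's median to its barrier at M06-2X/def2-TZVP and allow 1.2 kcal/mol either way for the barrier at ωB97M-V/def2-TZVP: the sum lay that near in eight of ten or more of the steps counted. Taken as it is, this step's barrier at M06-2X/def2-TZVP misses the one at ωB97M-V/def2-TZVP by 1.8 kcal/mol; with the median added the sum reads 62.4 kcal/mol and misses by 0.6 kcal/mol: within the allowance. The 96 steps counted include this step.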